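`C[CH:2]([CH:5]=[C:9]=[O:4])[NH:8]O`

Two bonds carry this rearrangement: N8-C9 forms and N8-C2 breaks. In the reactant `C[CH:2]([CH:5]=[C:9]=[O:4])[NH:8]O` the nitrogen N8, which bears a hydroxyl group and a hydrogen, is attached to C2. C2 also holds a methyl group and is joined to C5, the end carbon of a cumulated chain that runs on through C9 to O4. In the product `C/[CH:2]=[CH:5]/[C:9](=[O:4])[NH:8]O` the nitrogen stands on C9, and C9 is now a carbonyl carbon. The drawn structures show two further changes: C9-C5 drops to a single bond, and C5-C2 rises to a double bond. The nitrogen thus passes from one end of the three-carbon unit to the other, and at the saddle point the reacting atoms N8, C2, C5 and C9 form a ring of four atoms.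

The saddle point and the minima on both sides of it were optimised at B3LYP-D3(BJ)/def2-SVP in the gas phase; each of the other levels discussed below enters as a single point on those geometries. What this case can show is limited to one question with several parts. How high is the barrier for this shift of nitrogen at the level of the geometries? What do the other three levels give for the same set of structures? How many kilocalories per mole separate them?

A convention is needed at this point: what follows is electronic energy at B3LYP-D3(BJ)/def2-SVP in the gas phase wherever nothing else is named, with each barrier counted from the minimum at the reactant end of the path. For the climb from the reactant minimum to the four-membered saddle point, the calculation gives the following: with the saddle point and the minima on both sides kept as optimised at B3LYP-D3(BJ)/def2-SVP, the barrier in electronic energy above the minimum at the reactant end of the path in the gas phase comes to 30.0 kcal/mol at B3LYP-D3(BJ)/def2-SVP, 29.9 kcal/mol at B3LYP/def2-SVP, 34.8 kcal/mol at M06-2X/def2-TZVP and 33.3 kcal/mol at ωB97M-V/def2-TZVP.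

The reaction energies are a separate matter. For the passage from `CC(C=C=O)NO` to `C/C=C/C(=O)NO` the calculation gives a reaction energy in electronic energy between the minima at the two ends of the path at B3LYP-D3(BJ)/def2-SVP in the gas phase that comes to -20.7 kcal/mol. Leaving out the dispersion term, it gives a reaction energy in electronic energy between the minima at the two ends of the path at B3LYP/def2-SVP//B3LYP-D3(BJ)/def2-SVP in the gas phase that comes to -21.5 kcal/mol. The next level yields a reaction energy in electronic energy between the minima at the two ends of the path at M06-2X/def2-TZVP//B3LYP-D3(BJ)/def2-SVP in the gas phase that comes to -17.6 kcal/mol, and the remaining one yields a reaction energy in electronic energy between the minima at the two ends of the path at ωB97M-V/def2-TZVP//B3LYP-D3(BJ)/def2-SVP in the gas phase that comes to -17.8 kcal/mol.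

The barriers can now be set against the value at the level of the geometries, taking the levels in the same order. As for dispersion, at B3LYP-D3(BJ)/def2-SVP, in electronic energy, the D3(BJ) dispersion term moves the barrier, counted from the minimum at the reactant end of the path, by 0.1 kcal/mol, which counts as about the same. For the second comparison, set against B3LYP-D3(BJ)/def2-SVP, M06-2X/def2-TZVP//B3LYP-D3(BJ)/def2-SVP raises the barrier, counted from the minimum at the reactant end of the path, by 4.8 kcal/mol, both in electronic energy in the gas phase. For the third, set against B3LYP-D3(BJ)/def2-SVP, ωB97M-V/def2-TZVP//B3LYP-D3(BJ)/def2-SVP raises the barrier, counted from the minimum at the reactant end of the path, by 3.3 kcal/mol, both in electronic energy in the gas phase.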